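Notes to self on the loss of dihydrogen from the hydroxy amide `C[C@@H](O)CC(N)=O`. What the forecaster could see: the drawn structures, the list of bonds that change, the level and the medium. What it could not see: any calculated number. The labelled reaction is `C[C@H:6](CC(N)=O)[OH:3]>>C[C:6](CC(N)=O)=[O:3].[H][H]`. From the drawing alone: C6 carries a methyl group, a methylene that leads on to the amide group, the hydrogen H6 and the hydroxyl oxygen O3, which bears H3. C6-H6 breaks, O3-H3 breaks, H6-H3 forms, and the products are the keto amide `C[C:6](=[O:3])CC(N)=O` and `[H][H]`. The reacting atoms H6, C6, O3 and H3 make a ring of four atoms at the transition state.

Now the forecast, retold briefly. The forecaster reasoned that the four atoms could not arrange themselves for good orbital overlap in so small a ring. It expected the barrier to be very high for that reason. The forecaster thought that the methyl group and the methylene would matter only mildly. The amide group was expected to be a spectator, since the forecaster judged that it could not conjugate with the new ketone. For the geometry, the forecaster pictured the transfer of H6 as a hydride as the main event, so it expected C6-H6 to be considerably stretched. O3-H3 should be stretched as well but somewhat less, since the forecaster assumed that protons move readily and that the oxygen would keep much of its grip. The forecaster judged that the reaction would be thermodynamically unfavourable or roughly balanced. With the heavy geometric reorganisation added, it expected a late transition state.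

On to the calculation, geometry before energy. At the start, the optimised structure has a C6-H6 distance of 1.11 Å at the reactant end of the path and an O3-H3 distance of 0.97 Å. The saddle point is characterised by a single imaginary frequency of 2086i cm-1. There the carbon-hydrogen bond shows a C6-H6 distance of 1.48 Å at the transition state. The forecast of 1.55 Å for C6-H6 came out 0.07 Å too long, which counts as a hit. The bond from oxygen to its hydrogen comes out with an O3-H3 distance of 1.38 Å. For this second length, the forecast of 1.30 Å for O3-H3 came out 0.08 Å too short, which counts as a hit. The two hydrogens stand at an H6-H3 distance of 1.00 Å, to be set beside an H6-H3 distance of 0.76 Å at the product end of the path.

How high is the saddle point? A convention is needed here: energies are given in electronic energy at ωB97M-V/def2-TZVP//B3LYP-D3(BJ)/def2-SVP in the gas phase, unless something else is named, and a barrier is counted from the minimum at the reactant end of the path. The calculation finds a barrier in electronic energy above the minimum at the reactant end of the path at ωB97M-V/def2-TZVP//B3LYP-D3(BJ)/def2-SVP in the gas phase that comes to 85.5 kcal/mol. As to the height, the blind forecast of 80.0 kcal/mol for the barrier in electronic energy above the minimum at the reactant end of the path at ωB97M-V/def2-TZVP//B3LYP-D3(BJ)/def2-SVP in the gas phase came out 5.5 kcal/mol too low. The whole step comes with a 19.5 kcal/mol reaction energy in electronic energy between the minima at the two ends of the path at ωB97M-V/def2-TZVP//B3LYP-D3(BJ)/def2-SVP in the gas phase.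

How far have the bonds come at the saddle point? One definition to keep in mind: by bond order is meant the Wiberg bond order in the IAO basis, by charge the IAO charge, at B3LYP-D3(BJ)/def2-SVP. Bond by bond, O3-H3 has made 77% of its change in bond order at the transition state, and C6-H6 has made 60% of its change in bond order. The guess that O3-H3 would be less stretched than C6-H6 does not hold: O3-H3 is the further broken of the two. For the new bond, H6-H3 has made 28% of its change in bond order. On average the three forming and breaking bonds stand at 55% of their change in bond order. On the place of the saddle point along the path, the blind forecast that the transition state would be late does not hold: this is a central transition state.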